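`C/[CH:5]=[CH:6]/[O:8][C:7](N)=O`

How far is the barrier of this step corrected, and what margin do I keep on a further step of its kind?

Let us start with the ring of four reacting atoms at the saddle point, C5, C6, O8 and C7, and with the reaction as drawn: `C/[CH:5]=[CH:6]/[O:8][C:7](N)=O>>C[CH:5]([C:7](N)=O)[CH:6]=[O:8]`. In this step a carbon-carbon bond forms, a carbon-oxygen bond breaks, a carbon-oxygen single bond becomes a double bond and a carbon-carbon double bond becomes a single bond; the steps of its class, steps that start from one molecule, taken from a public data set and computed anew, all share this pattern of bonds between the same elements. Of a structure only the changing bonds, and which of them have an atom in common, decide on membership; 10 non-hydrogen atoms is the largest member's size.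

The reactant is a single molecule, the carbamate of an enol. C5 and C6 are joined by a double bond; C5 carries a methyl group and a hydrogen, and C6 carries a hydrogen and O8. O8 is the single-bonded oxygen between C6 and C7. C7 is the carbonyl carbon of the carbamate group, and beside O8 it bears a doubly bonded oxygen and an amino group.

Four bonds change. C7-O8 breaks, and C7-C5 forms as the new carbon-carbon bond. C6-O8 rises to a double bond, and C6-C5 drops to a single bond.

The product holds an aldehyde and a primary amide. C6 is now the aldehyde carbon, and C7 is the amide carbon, bonded to C5. C5 now carries four different substituents: the methyl group, a hydrogen, C6 and C7.

B3LYP-D3(BJ)/def2-SVP for energies, geometries and harmonic frequencies alike, an ideal gas at 298.15 K and 1 atm; in this class one molecule passes through the saddle point, and barriers count from the minimum at the reactant end of the path. A Gibbs free energy of activation adds to the electronic barrier the changes in zero-point energy, thermal enthalpy and, times minus the temperature, entropy. For this step the calculation gives 58.8 kcal/mol in electronic energy and 57.5 kcal/mol in free energy: its correction is -1.3 kcal/mol. 79 of this class's steps give a median correction of -1.8 kcal/mol; their middle four fifths span -3.5 kcal/mol to -0.3 kcal/mol; the step told here lies inside that range. For a further step of the class: its electronic barrier less 1.8 kcal/mol, margin 1.7 kcal/mol: enough in at least four of five counted steps. The rule's answer for this step is 57.0 kcal/mol, the calculated barrier 57.5 kcal/mol; they part by 0.5 kcal/mol: inside the margin.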